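`Br[C:5]#[N+:8][O-:7].C[C@H](Br)[CH:4]=[O:3]`

Take the two bonds that have to be made, C5-O3 and O7-C4, and read them off the reaction as drawn: `Br[C:5]#[N+:8][O-:7].C[C@H](Br)[CH:4]=[O:3]>>C[C@H](Br)[C@@H:4]1[O:7][N:8]=[C:5](Br)[O:3]1`. As drawn, from left to right, this step is a 1,3-dipolar cycloaddition of a nitrile oxide to a carbonyl group.

No drawn bond breaks outright. Look at the left-hand molecule, `Br[C:5]#[N+:8][O-:7]`. Its chain runs from a bromine on C5 through a triple bond to N8 and on to O7, with the formal plus charge on N8 and the formal minus charge on O7. So you have two ends, C5 and O7, with N8 between them. Now the right-hand molecule, `C[C@H](Br)[CH:4]=[O:3]`. C4 is the carbon of the carbonyl group, O3 is its doubly bonded oxygen, and next to C4 stands a carbon that carries a methyl group and a bromine.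

Connect the ends as the labels say: C5 goes to O3, and O7 goes to C4. In the product, `C[C@H](Br)[C@@H:4]1[O:7][N:8]=[C:5](Br)[O:3]1`, you can walk round from C4 to O7, to N8, to C5, to O3 and back to C4. The drawn product is thus a five-membered ring. You now have every atom of that ring named. On the way, O3-C4 drops to a single bond, and the triple bond C5-N8 becomes a double bond. C5 keeps its bromine in the drawing, and C4 keeps its hydrogen.

To walk this path with numbers you need two conventions. For the energies, barriers are counted from the complex of the two partners; unless something else is named they are given in electronic energy, in the gas phase, at B3LYP-D3(BJ)/def2-SVP. For the bonds, by bond order is meant the Wiberg bond order in the IAO basis, by charge the IAO charge.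

Put your finger on C5 and O3, and on O7 and C4. 1% into the stretch of the path in which the bonds change, the electronic energy at B3LYP-D3(BJ)/def2-SVP in the gas phase stands at 7.6 kcal/mol above the complex of the two partners; C5-O3 is 2.40 Å long (bond order 0.04), O7-C4 is 2.46 Å long (0.08).

Where does the transition state lie? The transition state comes at 38% of the stretch of the path in which the bonds change. How high is the barrier at that point, then? The calculation gives a barrier in electronic energy above the complex of the two partners at B3LYP-D3(BJ)/def2-SVP in the gas phase that comes to 14.8 kcal/mol. Beside it stands a barrier in electronic energy above the complex of the two partners at ωB97M-V/def2-TZVP//B3LYP-D3(BJ)/def2-SVP in the gas phase that comes to 15.5 kcal/mol.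

How far have C5-O3 and O7-C4 come by then? The two forming bonds have made 28% of their change in bond order at the transition state, on average: by that measure (under 40% early, over 60% late) it is early; where it lies on the way, in per cent of the stretch, is another measure. The path runs in one stage.

Back to C5 and O3, and to O7 and C4, at the other edge of the stretch. 100% into the stretch of the path in which the bonds change, the electronic energy at B3LYP-D3(BJ)/def2-SVP in the gas phase stands at 24.2 kcal/mol below the complex of the two partners; C5-O3 is 1.38 Å long (bond order 1.03), O7-C4 is 1.53 Å long (0.87). At 100% of that stretch the path is not yet at its end: the energy there lies 6.3 kcal/mol above the minimum at the product end of the path. The computed balance of the step is a reaction energy in electronic energy between the minima at the two ends of the path at B3LYP-D3(BJ)/def2-SVP in the gas phase that comes to -30.5 kcal/mol. This step's reaction energy is better taken from ωB97M-V/def2-TZVP, which on the same geometries gives -40.7 kcal/mol.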